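Start with what sits around the reacting atoms in `C[C@H:2](c1ccncc1)/[CH:5]=[CH:1]\[CH:9]=[CH2:3]`. C2 is a saturated carbon that carries a methyl group, a pyridyl ring, the hydrogen H2 and the chain carbon C5. From C5 the chain runs through C1 and C9 to the unsubstituted methylene end C3. In the step, H2-C2 breaks and H2-C3 forms. C2-C5 rises to a double bond and C5-C1 drops to a single bond. C1-C9 rises to a double bond and C9-C3 drops to a single bond. The product is `C/[C:2](c1ccncc1)=[CH:5]/[CH:1]=[CH:9]\[CH3:3]`, in which the ring now stands directly on a double-bonded carbon and C3 has become a methyl group.

The forecaster reasoned that C2 would take on some radical or allylic character while its hydrogen departs. It reasoned that the pyridyl ring should spread that character out, and that the methyl group should help a little further. The forecaster expected no penalty at the open end C3, so it expected a barrier somewhat under that of the plain parent pentadiene. For the reaction energy the forecaster argued that the product should gain from extra alkyl groups on its double bonds and from conjugation with the ring.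

A convention is needed before any height is quoted: energies are given in electronic energy at ωB97M-V/def2-TZVP//B3LYP-D3(BJ)/def2-SVP in the gas phase, unless something else is named, and a barrier is counted from the reactant at its lowest located minimum. For the hydrogen shift the calculation gives a barrier in electronic energy above the reactant at its lowest located minimum at ωB97M-V/def2-TZVP//B3LYP-D3(BJ)/def2-SVP in the gas phase that comes to 37.7 kcal/mol. On the height of the saddle point, the blind forecast of 32.0 kcal/mol for the barrier in electronic energy above the reactant at its lowest located minimum at ωB97M-V/def2-TZVP//B3LYP-D3(BJ)/def2-SVP in the gas phase came out 5.7 kcal/mol too low. The energy balance of the two sides comes out as a reaction energy in electronic energy between the separate, relaxed molecules of the two sides at ωB97M-V/def2-TZVP//B3LYP-D3(BJ)/def2-SVP in the gas phase that comes to -4.7 kcal/mol. The blind forecast of -9.0 kcal/mol for the reaction energy in electronic energy between the separate, relaxed molecules of the two sides at ωB97M-V/def2-TZVP//B3LYP-D3(BJ)/def2-SVP in the gas phase came out 4.3 kcal/mol too low.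

The same saddle point can be quoted in other kinds of energy. With the vibrational ground level included one finds a barrier in electronic energy with zero-point energy above the reactant at its lowest located minimum at ωB97M-V/def2-TZVP//B3LYP-D3(BJ)/def2-SVP in the gas phase that comes to 34.5 kcal/mol. The thermal step after that leads to a barrier in enthalpy above the reactant at its lowest located minimum at ωB97M-V/def2-TZVP//B3LYP-D3(BJ)/def2-SVP in the gas phase that comes to 33.9 kcal/mol. Next comes a barrier in free energy (harmonic, 1 atm) above the reactant at its lowest located minimum at ωB97M-V/def2-TZVP//B3LYP-D3(BJ)/def2-SVP in the gas phase that comes to 36.0 kcal/mol. In the treatment after Grimme, the entropy of each vibration lies between that of a harmonic oscillator and that of a free rotor, closer to the rotor the softer the vibration, while zero-point energy and enthalpy stay harmonic. Handled that way, the result is a barrier in free energy (low modes after Grimme, 1 atm) above the reactant at its lowest located minimum at ωB97M-V/def2-TZVP//B3LYP-D3(BJ)/def2-SVP in the gas phase that comes to 35.4 kcal/mol. Changing the standard state leaves a barrier in free energy (low modes after Grimme, 1 M) above the reactant at its lowest located minimum at ωB97M-V/def2-TZVP//B3LYP-D3(BJ)/def2-SVP in the gas phase that comes to 35.4 kcal/mol.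

Last, the method applied to the fixed geometries: with the saddle point and the minima on both sides kept as optimised at B3LYP-D3(BJ)/def2-SVP, the barrier in electronic energy above the reactant at its lowest located minimum in the gas phase comes to 33.2 kcal/mol at B3LYP-D3(BJ)/def2-SVP, 37.0 kcal/mol at B3LYP/6-31G(d), 34.0 kcal/mol at B3LYP-D3(BJ)/6-31G(d), 37.4 kcal/mol at M06-2X/def2-TZVP and 37.7 kcal/mol at ωB97M-V/def2-TZVP. Against the geometry's own method, going from B3LYP-D3(BJ)/def2-SVP to B3LYP/6-31G(d)//B3LYP-D3(BJ)/def2-SVP, in electronic energy in the gas phase, raises the barrier, counted from the reactant at its lowest located minimum, by 3.8 kcal/mol. With the dispersion term kept, going from B3LYP-D3(BJ)/def2-SVP to B3LYP-D3(BJ)/6-31G(d)//B3LYP-D3(BJ)/def2-SVP, in electronic energy in the gas phase, moves the barrier, counted from the reactant at its lowest located minimum, by 0.9 kcal/mol, which counts as about the same. For the remaining functional with a shift on hand, going from B3LYP-D3(BJ)/def2-SVP to M06-2X/def2-TZVP//B3LYP-D3(BJ)/def2-SVP, in electronic energy in the gas phase, raises the barrier, counted from the reactant at its lowest located minimum, by 4.2 kcal/mol.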